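`C[C:7](=[O:3])[N:1](C)[SiH2:8]C(F)(F)F>>C/[C:7]([O:3][SiH2:8]C(F)(F)F)=[N:1]\C`

`C[C:7](=[O:3])[N:1](C)[SiH2:8]C1CC1>>C/[C:7]([O:3][SiH2:8]C1CC1)=[N:1]\C`

As drawn, from left to right, either reaction is a 1,3-shift of a silyl group from nitrogen to oxygen.

One group is changed between the two structures: the group on Si8. Si8 is itself a reacting atom, and the changed group is bonded directly to it, on the atom that gains one bond and loses another. In the trifluoromethyl member this group is a carbon bearing three fluorine atoms; in the cyclopropyl member it is a three-membered carbon ring, attached through one of its ring carbons. Everything else in the two reactants is the same. Each is an acetamide: C7 carries a methyl group, a double bond to O3 and a single bond to N1. N1 carries a methyl group and Si8, and Si8 carries two hydrogen atoms beside the changed group. In both reactions the bond Si8-O3 forms and Si8-N1 breaks; in the same step N1-C7 rises to a double bond and C7-O3 drops to a single bond. Each product is a silyl imidate: C7 keeps its methyl group and now carries O3 by a single bond and N1 by a double bond, N1 keeps its methyl group, and O3 bears Si8 with its two hydrogen atoms and the changed group.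

Which barrier is the lower is said only for gaps over 1.0 kcal/mol; the numbers compared are barriers at B3LYP-D3(BJ)/def2-SVP in the gas phase; the two barriers have one kind of zero: the reactant at its lowest located minimum; both kinds of energy rest on the geometries computed at B3LYP-D3(BJ)/def2-SVP, and the harmonic frequencies are computed there too; zero-point-corrected means that the zero-point energy of the harmonic vibrations is added to the electronic energy.

In electronic energy, the trifluoromethyl member has a barrier of 9.1 kcal/mol and the cyclopropyl member one of 15.2 kcal/mol: the two lie 6.1 kcal/mol apart, and the trifluoromethyl member has the lower barrier.

The trifluoromethyl member's barrier stands at 8.9 kcal/mol and the cyclopropyl member's at 14.5 kcal/mol in the zero-point-corrected energy: the two lie 5.6 kcal/mol apart, and the trifluoromethyl member has the lower barrier.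

The change from electronic energy to the zero-point-corrected energy moves the trifluoromethyl member's barrier by -0.2 kcal/mol and the cyclopropyl member's by -0.7 kcal/mol; taken as the cyclopropyl member's barrier less the trifluoromethyl member's, the gap is +6.1 kcal/mol in electronic energy and +5.6 kcal/mol in the zero-point-corrected energy, a move of 0.5 kcal/mol.

Taking the counted pairs of the class together, 244 pairs of 171 reactions, by size, the median move is 0.5 kcal/mol for a barrier and 0.2 kcal/mol for a gap, and eight gaps of ten move by 0.3 kcal/mol or less; the order that is called in electronic energy, in 162 pairs, stands in the zero-point-corrected energy in 151, is turned round in none and is too close to call in 11; this pair is one of those counted.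

If a further pair of this class is in question, the gap in the zero-point-corrected energy is estimated as the gap in electronic energy, plus or minus 0.3 kcal/mol in eight cases of ten; a single barrier is another matter: its median move, 0.5 kcal/mol, is at least twice the gap's, 0.2 kcal/mol; these numbers are on the change of the kind of energy alone, not on how true the harmonic treatment is.

The gap of this pair moves by 0.5 kcal/mol, which lies beyond the 0.3 kcal/mol of eight in ten; the pair's order holds: the trifluoromethyl member has the lower barrier in electronic energy and in the zero-point-corrected energy.

How often such an estimate holds was counted on some computed cases of the class; for further cases it may hold less often.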